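`C1CC1[N+:2](=[CH2:4])[O-:8].FC(F)[C:7]#[CH:6]`

The ring of reacting atoms at the saddle point has five atoms, C4, N2, O8, C7 and C6, labelled as in the reaction as drawn: `C1CC1[N+:2](=[CH2:4])[O-:8].FC(F)[C:7]#[CH:6]>>FC(F)[C:7]1=[CH:6][CH2:4][N:2](C2CC2)[O:8]1`. Notes for later, left side. Two molecules here. `[CH2:4]=[N+:2]([O-:8])C1CC1` is a chain of C4, N2 and O8 with a cyclopropyl group on N2. C4 is a methylene carbon, double-bonded to N2. N2 carries the formal plus charge, and O8 carries the formal minus charge and has N2 as its one partner. `[CH:6]#[C:7]C(F)F` is a terminal alkyne: C6 carries one hydrogen, and C7 is triple-bonded to C6 and carries a difluoromethyl group. Right side, one molecule with no formal charges: `FC(F)[C:7]1=[CH:6][CH2:4][N:2](C2CC2)[O:8]1`. Its five-membered ring runs N2, C4, C6, C7, O8 and back to N2.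

The step drawn here, read from left to right, is a 1,3-dipolar cycloaddition of a nitrone to an alkyne.

Now the bookkeeping, straight from the drawings. Two bonds form. C4-C6 forms between the methylene carbon and the alkyne carbon that bears hydrogen. O8-C7 forms between the oxygen and the alkyne carbon that bears the difluoromethyl group. Remember that pairing, as drawn: methylene carbon to the hydrogen-bearing end, oxygen to the substituted end. Every pair of atoms joined on the left is still joined on the right, so the drawing shows two new links and a rearranged set of multiple bonds. C4-N2 drops to a single bond, which leaves C4 as a ring methylene carbon bonded to N2 and C6. C6-C7 drops to a double bond, the one double bond of the product ring.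

What sits on the reacting atoms: C4 has two hydrogens on both sides of the arrow. C6 has one hydrogen on both sides. C7 has the difluoromethyl group, so the two fluorines and one further hydrogen stand on the carbon next to C7. N2 has the cyclopropyl group, a three-membered ring attached through one of its carbons. In the product N2 has three single bonds, to C4, O8 and that cyclopropyl carbon, and O8 has two, to N2 and C7.

How far a bond has come means the share that it has made of its change in Wiberg bond order between the path's two ends; energies are electronic, at B3LYP-D3(BJ)/def2-SVP, in the gas phase, counted from the complex of the two partners. The barrier comes to 12.2 kcal/mol, the reaction energy to -42.8 kcal/mol. The saddle point has C4-C6 at 2.14 Å (bond order 0.38) and O8-C7 at 2.15 Å (bond order 0.29). On the mean the two forming bonds have come 32% of their way at the saddle point; the 258 steps of its class computed alike show a median of 31%, eight of ten between 28% and 33%: this step lies at the upper edge of that span, within a point of its end. Halved at the median of their reaction energies, -43.2 kcal/mol, these steps show a median of 29% at the saddle points of the more downhill half and of 32% in the other half: in this class the bonds have come less far at the saddle points of the more downhill steps; this step is of the less downhill half. Three classes computed alike, in the order of their median reaction energies, each with that median and with the median of how far the bonds have come at its saddle points: this step's class, 258 steps: -43.2 kcal/mol, 31%; a 1,3-dipolar cycloaddition of a nitrone to an imine, 72 steps: -11.8 kcal/mol, 44%; a 1,3-borotropic shift of an allylboron compound, 155 steps: +4.5 kcal/mol, 54%. Eight of ten or more of the steps of this step's class keep within 3 points of its median; allow for as much on a next step of the class; less far the more downhill that next step is.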